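The forecaster had the structures, the list of changing bonds, the level and the medium. It had no number from the calculation, neither an energy nor a length. The step as drawn is `C/C=[C:9](C)\[C:7](=[C:4](/N)O)[NH2:6]>>C/C=[C:9](/C)[C:4](N)(O)[C-:7]=[NH2+:6]`.

What happens to the atoms? On the left C9 is bonded to C7, and C7 is joined to C4 by a double bond. C4 carries a hydroxy group and an amino group. On the right C9 is bonded to C4, and C7 is joined only to C4 and N6. The drawing puts a negative charge on C7 and a positive charge on N6. Thus C4-C9 forms and C7-C9 breaks. C7-N6 gains double-bond character, and C4-C7 drops to a single bond.

What should such a shift cost? The forecaster reasoned that the step would turn a conjugated alkene into a divalent carbon species, an amino-substituted carbene. It judged that this would be strongly uphill. The forecaster thought that the lone pair on N6 would help the carbene carbon. It concluded that this help would be unable to make up for forming a carbene. The forecaster reasoned that the reverse step would be almost free of a barrier. It concluded that the forward barrier should equal the energy of the step plus an extra cost for a bridged geometry.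

Where should the saddle point lie on the way? The same logic would place it close to the carbene side. The forecaster pictured C9 bridging C4 and C7 in a triangle. It expected C4-C9 to be close to single-bond length. It expected C7-C9 to be largely broken and long. The forecaster concluded that the transition state would be late.

How much energy does the change of structure take? One convention comes first: barriers are counted from the minimum at the reactant end of the path; unless something else is named they are given in electronic energy, in the gas phase, at ωB97M-V/def2-TZVP//B3LYP-D3(BJ)/def2-SVP. Between the two ends the calculation puts a reaction energy in electronic energy between the minima at the two ends of the path at ωB97M-V/def2-TZVP//B3LYP-D3(BJ)/def2-SVP in the gas phase that comes to 41.8 kcal/mol.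

How high is the saddle point itself? On the geometries optimised at B3LYP-D3(BJ)/def2-SVP, the saddle point's and those of the minima on both sides, the barrier in electronic energy above the minimum at the reactant end of the path in the gas phase comes to 72.3 kcal/mol at B3LYP-D3(BJ)/def2-SVP, 70.0 kcal/mol at M06-2X/def2-TZVP and 69.3 kcal/mol at ωB97M-V/def2-TZVP. The blind forecast of 58.0 kcal/mol for the barrier in electronic energy above the minimum at the reactant end of the path at ωB97M-V/def2-TZVP//B3LYP-D3(BJ)/def2-SVP in the gas phase came out 11.3 kcal/mol too low. At this level the saddle point lies well above the product end, so the guess of almost no barrier for the reverse step also came out too low.

What does the saddle point look like? C4, C7 and C9 form a ring of three atoms there, and C7-N6 lies outside it. The optimised geometries have C4-C9 measuring 1.54 Å at the product end of the path and C4-C9 measuring 1.78 Å at the transition state. The forecast of 1.70 Å for C4-C9 came out 0.08 Å too short, which counts as a hit. The bond on the other side of the ring starts with C7-C9 measuring 1.47 Å at the reactant end of the path, and the saddle point has C7-C9 measuring 1.79 Å at the transition state. The forecast of 2.25 Å for C7-C9 came out 0.46 Å too long. C4-C9 at the transition state, 1.78 Å, and C7-C9, 1.79 Å, are about the same.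

Which motion carries the atoms across? The saddle point has a single imaginary frequency of 528i cm-1. Of the stretching of the two forming and breaking bonds in the imaginary mode, C7-C9 makes up 58%.

Where does the charge sit on the way up? The charges are IAO charges and the bond orders are of Wiberg's kind, in the IAO basis, at B3LYP-D3(BJ)/def2-SVP. The calculation places a charge of -0.11 e on C7 at the reactant end of the path and a charge of -0.22 e on C7 at the transition state. The carbon bearing the hydroxy group holds a charge of 0.33 e on C4 at the reactant end of the path and a charge of 0.33 e on C4 at the transition state. The migrating carbon holds a charge of -0.01 e on C9 at the reactant end of the path and a charge of 0.00 e on C9 at the transition state.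

How far have the bonds come at the top? The two bonds of the shift show a C4-C9 bond order of 0.56 and a C7-C9 bond order of 0.55. The other two bonds on the list show a C7-N6 bond order of 1.23 and a C4-C7 bond order of 1.19. Along the path the bonds change in one stage. C4-C9 stands at 59% of its change in bond order at the transition state, and C7-C9 stands at 51% of its change in bond order. On average the two forming and breaking bonds stand at 55% of their change in bond order. The blind forecast that the transition state would be late does not hold: this is a central transition state.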